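Bonds to make and break in `COC(=O)C1CCC[C:3](=[O+:8][O-:1])[CH2:4]CC1>>COC(=O)[C@@H]1CCC/[C:3]([O:8][OH:1])=[CH:4]\CC1`: H4-O1 forms, H4-C4 breaks. As drawn, from left to right, this step is a 1,4-shift of a hydrogen from the syn alkyl group of a carbonyl oxide to its end oxygen. Hydrogen shifts across the eight-membered ring were not computed, so the 1,4-shift is not shown to be the fastest path of this carbonyl oxide. The reactant is a carbocycle of eight ring atoms with two substituents. One is the carbonyl oxide at C3: C3 is double-bonded to O8, O8 carries the formal positive charge and is joined to the end oxygen O1, and O1 carries the formal negative charge. The other is a methyl ester, attached through its carbonyl carbon to the ring carbon opposite C3, with three ring carbons between the two along either path. C3 bears no hydrogen; its ring neighbours are C4 and another methylene carbon. C4 is a methylene carbon, and H4 is one of its two hydrogens. In the same step, C3-O8 drops to a single bond and C4-C3 rises to a double bond. New in the product: a ring double bond at C3 and C4, a hydroperoxy group on C3 with the former H4 on O1, one remaining hydrogen on C4, and no formal charges. The ester-bearing carbon has two identical ring arms in the reactant; in the product the arms differ, and that carbon is drawn with a defined configuration. Measured from the reactant at its lowest located minimum, the two barriers share one level, B3LYP-D3(BJ)/def2-SVP, which also gave geometries and harmonic frequencies; the gas counts as ideal, 1 atm, 298.15 K; in this class one molecule passes through the saddle point. A Gibbs free energy of activation adds to the electronic barrier the changes in zero-point energy, thermal enthalpy and, times minus the temperature, entropy. For this step the calculation gives 21.0 kcal/mol in electronic energy and 16.6 kcal/mol in free energy: its correction is -4.4 kcal/mol. A lone molecule gives up neither its translation nor much of its rotation on the way up, so the entropy term stays small: -1.1 kcal/mol. Counted over 63 of the class's steps, the correction has a median of -2.4 kcal/mol; the middle four fifths reach from -3.4 kcal/mol to -2.0 kcal/mol; the step told here lies under that range. Taking 2.4 kcal/mol off the electronic barrier of each of these steps gave the one in free energy to within 1.0 kcal/mol in at least four cases in five: the margin to keep. Checked on this step itself: 18.6 kcal/mol from the rule, 16.6 kcal/mol from the calculation, a distance of 2.0 kcal/mol, outside the margin.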